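Which bonds have to be made and which have to be broken, named by their atom labels, when `FC(F)(F)[C:4]#[N+:9][S-:3].CC[C:1]#[C:5]C(=O)OC>>CC[c:1]1[s:3][n:9][c:4](C(F)(F)F)[c:5]1C(=O)OC` is read from left to right? As drawn, from left to right, this step is a 1,3-dipolar cycloaddition of a nitrile sulfide to an alkyne. The bonds to be made are C4-C5 and S3-C1, and both are new on the product side. Every pair of atoms bonded on the left of the arrow remains bonded on the right, which leaves no bond that is lost outright. The triple bond of the nitrile sulfide joins C4 and N9, the triple bond of the alkyne joins C5 and C1, and in the product each of these pairs of atoms stands in the ring. The nitrile sulfide `FC(F)(F)[C:4]#[N+:9][S-:3]` is an open chain in which C4 carries the trifluoromethyl group, N9 bears a formal positive charge and the terminal S3 bears a formal negative charge. The alkyne `CC[C:1]#[C:5]C(=O)OC` has no formal charges; its C1 carries an ethyl group and its C5 a methyl ester group, so the two ends of its triple bond differ. The product `CC[c:1]1[s:3][n:9][c:4](C(F)(F)F)[c:5]1C(=O)OC` is one molecule, a five-membered ring of one sulfur, one nitrogen and three carbon atoms, drawn with no formal charges. The new S3-C1 bond ties the sulfur to the ethyl-bearing carbon, and the new C4-C5 bond ties the carbon with the trifluoromethyl group to the carbon with the methyl ester group. Geometries, harmonic frequencies and energies are all computed at B3LYP-D3(BJ)/def2-SVP in the gas phase; each reaction energy is the difference between the separate, relaxed molecules of the two sides: what the product side has, less what the reactant side has; in this class two molecules become one. The correction of this step is +4.0 kcal/mol: its reaction energy is -92.9 kcal/mol in electronic energy and -88.9 kcal/mol with zero-point energy. The correction is a change in zero-point energy, the energy that every vibration keeps even at absolute zero: one molecule made from two has more vibrations than the two had together. Taking every class together, over 22,029 computed steps in which two molecules become one, none larger than 28 non-hydrogen atoms, the middle one of the corrections is +4.5 kcal/mol; four in five stay between +3.4 kcal/mol and +5.6 kcal/mol; so a step of no known class is estimated by its electronic reaction energy plus 4.5 kcal/mol, with 1.1 kcal/mol as the margin. That count is mostly of cycloadditions, though, and a whole class of any kind can lie outside its margin. For the 396 steps counted in this class alone the correction has a median of +4.1 kcal/mol and spans +3.6 kcal/mol to +4.8 kcal/mol in four cases of five; this step lies inside that range. The reaction energy with zero-point energy of a further step of this class is estimated by its electronic reaction energy plus 4.1 kcal/mol, the margin being 0.7 kcal/mol (how far that range reaches from its median); neither margin says how accurate a reaction energy is at this level: each measures the spread of the correction. On this step, by the count of molecules alone, -92.9 kcal/mol plus 4.5 kcal/mol gives -88.4 kcal/mol, 0.5 kcal/mol from the computed -88.9 kcal/mol: inside the count's margin of 1.1 kcal/mol. The class's rule on this step: -92.9 kcal/mol plus 4.1 kcal/mol gives -88.8 kcal/mol, 0.1 kcal/mol from the computed -88.9 kcal/mol, inside the class's margin of 0.7 kcal/mol; here the class's rule comes nearer.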